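Student: How far does the barrier of this step move when the level of theory is changed?

Let us begin with the structures. In the reactant `C[C:3](=[NH2+])[N:7]([NH-:5])[C:6](=O)O`, N7 carries three groups: the amidinium carbon C3, which also bears a methyl group and a positively charged nitrogen; the negatively charged nitrogen N5; and the carboxyl carbon C6 of a carbamic acid group. In the product `C/[C:3](N)=[N:7]\[NH:5][C:6](=O)O`, the carboxyl group sits on N5. So the carboxyl carbon moves from one nitrogen to its neighbour: N5-C6 forms and C6-N7 breaks. The formal charges are gone in the product, C3-N7 rises to a double bond, and the bond from C3 to the nitrogen that was positively charged drops to a single bond. At the saddle point the reacting atoms N5, C6 and N7 form a ring of three atoms.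

How high is the climb to that ring, and what does the step give back? One convention comes ahead of any answer: energies are given in electronic energy at B3LYP-D3(BJ)/def2-SVP in the gas phase, unless something else is named, and a barrier is counted from the minimum at the reactant end of the path. The geometries were optimised at B3LYP-D3(BJ)/def2-SVP, and every other level is a single point on those geometries. At the geometry's own level the calculation gives a barrier of 16.7 kcal/mol in electronic energy above the minimum at the reactant end of the path at B3LYP-D3(BJ)/def2-SVP in the gas phase. For the step as a whole it gives a reaction energy of -41.7 kcal/mol in electronic energy between the minima at the two ends of the path at B3LYP-D3(BJ)/def2-SVP in the gas phase.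

Now your question. What happens with the same functional and basis set when the dispersion term is left out? The calculation gives a barrier of 16.2 kcal/mol in electronic energy above the minimum at the reactant end of the path at B3LYP/def2-SVP//B3LYP-D3(BJ)/def2-SVP in the gas phase, and going from B3LYP-D3(BJ)/def2-SVP to B3LYP/def2-SVP//B3LYP-D3(BJ)/def2-SVP, in electronic energy in the gas phase, moves the barrier, counted from the minimum at the reactant end of the path, by 0.5 kcal/mol, which counts as about the same. Alongside stands a reaction energy of -42.0 kcal/mol in electronic energy between the minima at the two ends of the path at B3LYP/def2-SVP//B3LYP-D3(BJ)/def2-SVP in the gas phase.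

Next comes another functional with another basis set. There the calculation gives a barrier of 13.8 kcal/mol in electronic energy above the minimum at the reactant end of the path at M06-2X/def2-TZVP//B3LYP-D3(BJ)/def2-SVP in the gas phase. Against the geometry's own level, going from B3LYP-D3(BJ)/def2-SVP to M06-2X/def2-TZVP//B3LYP-D3(BJ)/def2-SVP, in electronic energy in the gas phase, lowers the barrier, counted from the minimum at the reactant end of the path, by 2.9 kcal/mol. The calculation also gives a reaction energy of -43.7 kcal/mol in electronic energy between the minima at the two ends of the path at M06-2X/def2-TZVP//B3LYP-D3(BJ)/def2-SVP in the gas phase.

One further functional remains, with that same basis set. For the step as a whole the calculation gives a reaction energy of -44.1 kcal/mol in electronic energy between the minima at the two ends of the path at ωB97M-V/def2-TZVP//B3LYP-D3(BJ)/def2-SVP in the gas phase. For the climb it gives a barrier of 13.2 kcal/mol in electronic energy above the minimum at the reactant end of the path at ωB97M-V/def2-TZVP//B3LYP-D3(BJ)/def2-SVP in the gas phase. As for the shift, going from B3LYP-D3(BJ)/def2-SVP to ωB97M-V/def2-TZVP//B3LYP-D3(BJ)/def2-SVP, in electronic energy in the gas phase, lowers the barrier, counted from the minimum at the reactant end of the path, by 3.4 kcal/mol.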